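Let us start with what the forecaster has on the board, and what it lacks. It has the two drawn molecules, the product, the list of bonds that change, and the level and medium of the question. It has no energy, no length and no bond order from the calculation. To fix names, partner A is `[CH2:9]=[CH:5][C:2](=[CH2:1])Cl`, which bears C1, C2, C5 and C9, and partner B is `O=C1[CH:7]=[CH:6]C(=O)C(Br)=C1`, which bears C6 and C7. The whole step, with labels, is `Cl[C:2]([CH:5]=[CH2:9])=[CH2:1].O=C1C=C(Br)C(=O)[CH:6]=[CH:7]1>>O=C1C=C(Br)C(=O)[C@H:6]2[CH2:9][CH:5]=[C:2](Cl)[CH2:1][C@@H:7]12`.

We read the drawing ourselves. In partner A the four labelled carbons make a chain, C1 to C2 to C5 to C9, with the chlorine on C2. In partner B the carbons C6 and C7 are the two ring carbons that carry hydrogen only, on the side of the ring away from the bromine. C9-C6 forms and C1-C7 forms. C5-C2 rises to a double bond, while C9-C5, C2-C1 and C6-C7 each drop to a single bond. The reacting atoms form a ring of six atoms at the transition state, and the path we look at is the exo one.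

Now the reasoning from the structures alone. The forecaster reasoned that partner B, with its two carbonyl groups and the bromine draining the ring, should take up electrons readily. It thought that the chlorine on C2 would give through its lone pairs and pull by induction, so that partner A should be only mildly activated. From these two thoughts the forecaster concluded that the barrier should be an ordinary one for a gas-phase addition of this kind. On the two new bonds, the forecaster argued that the chlorine should make the neighbouring end C1 the more nucleophilic end of the chain. It reasoned that C7 should be the more electrophilic of the two carbons of partner B. The forecaster inferred that C1-C7 should be the shorter contact at the saddle point and C9-C6 the longer one. On the position along the path, the forecaster judged that a clearly exothermic step with a real barrier should have a central transition state.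

We turn to the calculation, geometry first. The optimised saddle point has C9-C6 measuring 2.31 Å at the transition state. The forecast of 2.45 Å for C9-C6 came out 0.14 Å too long, which counts as a hit. The other contact in the same structure is C1-C7 measuring 2.20 Å. For this second distance, the forecast of 2.15 Å for C1-C7 came out 0.05 Å too short, which counts as a hit. For scale, the finished ring has C9-C6 measuring 1.54 Å at the product end of the path and C1-C7 measuring 1.53 Å.

Next we ask what the climb costs, and for that we need a convention: the level is ωB97M-V/def2-TZVP//B3LYP-D3(BJ)/def2-SVP in the gas phase and the energies are given in electronic energy, unless something else is named; a barrier is counted from the separated molecules. On the geometry's own level we get a 9.4 kcal/mol barrier in electronic energy above the separated molecules at B3LYP-D3(BJ)/def2-SVP in the gas phase. That level also splits its number into parts: the 19.8 kcal/mol of electronic energy to distort partner A, the 9.0 kcal/mol of electronic energy to distort partner B and the electronic interaction energy of -19.4 kcal/mol between them add up to the barrier of 9.4 kcal/mol in electronic energy above the separated molecules at B3LYP-D3(BJ)/def2-SVP in the gas phase. With the single-point energy the calculation arrives at a 15.9 kcal/mol barrier in electronic energy above the separated molecules at ωB97M-V/def2-TZVP//B3LYP-D3(BJ)/def2-SVP in the gas phase. The blind forecast of 17.0 kcal/mol for the barrier in electronic energy above the separated molecules at ωB97M-V/def2-TZVP//B3LYP-D3(BJ)/def2-SVP in the gas phase came out 1.1 kcal/mol too high, which counts as a hit. The step as a whole comes with a reaction energy of -45.9 kcal/mol in electronic energy between the separate, relaxed molecules of the two sides at ωB97M-V/def2-TZVP//B3LYP-D3(BJ)/def2-SVP in the gas phase.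

The last question on the board is where along the path the saddle point stands. Here we need one more convention: bond orders are Wiberg bond orders in the IAO basis and charges are IAO charges, at B3LYP-D3(BJ)/def2-SVP. For the two new bonds, C9-C6 has covered 32% of the way to its product bond order at the transition state, and C1-C7 has covered 37% of the way to its product bond order. The bonds inside the two partners can be read in the same structure, with a bond order of 1.34 for C5-C2, a bond order of 1.53 for C9-C5 and a bond order of 1.46 for C2-C1. In partner B we find a bond order of 1.42 for C6-C7. Across both new contacts, on average the two forming bonds stand at 34% of their change in bond order. As to position, the blind forecast that the transition state would be central does not hold: the saddle point is early.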